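How high is the barrier for swinging this amide from its starting form to its final form? We turn to the drawing: `c1ccccc1N[C@@H:7](c1ccccc1)[C:8]([NH:2][c:1]1[nH:3]nn[n:4]1)=[O:5]`. We read C8 as the carbonyl carbon, holding O5 and C7, with N2 as the amide nitrogen. N2 carries H2 and joins the tetrazole ring at C1, and the ring nitrogen bearing H3 sits next to C1, as does N4. C7 bears a phenyl ring and an anilino nitrogen. The moving part is C8-N2. The motion is a rotation around the bond from carbon to nitrogen in an N-aryl amide. We keep our eyes on O5 and on H3 as the ring swings round. The neural network potential OrbMol v2 provided both geometries and energies.

The blind forecast saw the kind of step, the drawing and a short note on the start, and no number. The forecaster read the start as the unfavoured cis form of a secondary amide, with the tetrazole ring pressed toward C7, a carbon already crowded by its phenyl and anilino groups, and took the end as the usual arrangement, lower for that relief alone. It then reasoned that the acidic H3 could point at O5 in the end form and close a hydrogen-bonded ring, strong in the gas phase, while the start could offer only weaker contacts, such as the anilino hydrogen reaching toward N4. For the barrier, it judged that the electron-poor tetrazole drew electron density from N2 away from the carbonyl and weakened the partial double bond. It counted the loss of the hydrogen bond in the cost of leaving the stable form, and it placed the climb from the cis start far below that cost, helped by the relief of crowding. At the saddle point it pictured the conjugation between N2 and the carbonyl lost, with N2 pyramidalising and C8-N2 stretching.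

We take the energies first and the geometry after them. Gas-phase electronic energy is meant, measured from the first minimum, if nothing else is said. We find a barrier of 10.1 kcal/mol in electronic energy. The path began from a single initial conformer. Alongside it we read a free energy barrier of 9.9 kcal/mol at 298 K and one atmosphere (low modes treated after Grimme). We also note a barrier of 17.5 kcal/mol in electronic energy for the way back. The step ends 7.4 kcal/mol below its start in electronic energy, and in free energy at 298 K the end lies at -7.0 kcal/mol against the start. Only one of the two ways over the top was computed. Next we follow the atoms around the moving part. The side of O5 is held by H2 at the outset and by C1 at the finish. At the top both groups on N2 lean toward O5, one on each face of the carbonyl plane. The torsion O5-C8-N2-H2 goes from about 5° through 65° at the top to about -175°, and the torsion O5-C8-N2-C1 moves from about 170° at the outset to -61° at the top and to about 0° at the finish. C8-N2 moves from 1.38 Å at the outset to 1.45 Å at the top and to 1.36 Å at the finish, and at the top the angle sum at N2 comes to about 335°; it is 358° at the outset and 360° at the finish. The distance H3···O5 passes from 4.8 Å at the outset to 3.5 Å at the top and to 2.2 Å at the finish. N2-C1 turns as well on the way, and the tilt about N2-C1, counted from flat, reads about 45° at the top, against about 60° at the outset and about 0° at the finish. That completes the motion. OrbMol v2 imitates ωB97M-V with def2-TZVPD. Now we hold the forecast against these values. The guess for the barrier in electronic energy, 13.0 kcal/mol, ended up 2.9 kcal/mol too high. The guess of -7.5 kcal/mol for the end minus the start in electronic energy was 0.1 kcal/mol too low. The forecast of 1.45 Å for the axis at the transition state met the computed value.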